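`Br[c:5]1o[cH:1][cH:8][cH:3]1.Clc1ccccc1[CH:7]=[O:4]`

What changes in this furan and aldehyde reaction when the bromo group on C5 is replaced by an ethyl group?

Let us start with what the drawing shows. Here is the bromo member: `Br[c:5]1o[cH:1][cH:8][cH:3]1.Clc1ccccc1[CH:7]=[O:4]>>Clc1ccccc1[C@@H:7]1[C@@:5]2(Br)O[C@H:1]([CH:8]=[CH:3]2)[O:4]1`. The bromo group sits on C5, a ring carbon of the furan, beside the ring oxygen. C5 is itself a reacting atom: C5-C7 forms to the aldehyde carbon, and C1-O4 forms at the other end of the furan. As drawn, C5-C3 and C8-C1 drop to a single bond, C3-C8 rises to a double bond and C7-O4 drops to a single bond. The ethyl member differs in that one group: its furan is `CCc1ccco1` in place of `Brc1ccco1`, and the aldehyde `O=Cc1ccccc1Cl` stays.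

From these structures alone, what would one guess? The forecaster reasoned that the furan would supply electrons and that the carbonyl would accept them. It reasoned, mistakenly, that positive charge would build at C5 as C5-C7 formed, whereas bonding to an electrophile at C5 puts that charge mainly on C1, C3 and the ring oxygen. The forecaster expected the ethyl group to enrich the furan and, on this mistaken premise, to stabilize that charge directly. In the forecaster's view bromine would deaden the furan and destabilize that charge. The forecaster concluded that the ethyl member would have the lower barrier and that electronic effects would set the size of the gap.

Unless something else is named, an energy here is an electronic energy at ωB97M-V/def2-TZVP on geometries from B3LYP-D3(BJ)/def2-SVP in the gas phase and a barrier is counted from the separated molecules. The blind forecast that the ethyl member would have the lower barrier holds: the barrier in electronic energy above the separated molecules at ωB97M-V/def2-TZVP//B3LYP-D3(BJ)/def2-SVP in the gas phase for the ethyl member, 22.2 kcal/mol, is lower than that for the bromo member, 23.6 kcal/mol. As for the size of the gap, the blind forecast of 3.0 kcal/mol for the gap by which the ethyl member would lie below the other, both barriers taken in electronic energy above the separated molecules at ωB97M-V/def2-TZVP//B3LYP-D3(BJ)/def2-SVP in the gas phase, came out 1.6 kcal/mol too large, which counts as a hit. From one member to the other, the barrier in electronic energy above the separated molecules at ωB97M-V/def2-TZVP//B3LYP-D3(BJ)/def2-SVP in the gas phase of the bromo member lies 1.4 kcal/mol above that of the ethyl member.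

Now turn to the transition states, and start with C5, the atom that carries the group. The bond orders are of Wiberg's kind, in the IAO basis and the charges are IAO charges, at B3LYP-D3(BJ)/def2-SVP. At this atom, the charge on C5 at the transition state of the ethyl member, 0.18 e, is more positive than that at the transition state of the bromo member, 0.08 e. Next come the two forming bonds and the remaining reacting atoms: the two members are about the same in the C5-C7 distance, the C1-O4 distance, the charge on C1, the charge on C7 and the charge on O4, all at the transition state. As for the position along the path, the transition state is central in both members.

The step ends at the bicyclic products, `Clc1ccccc1[C@H]1O[C@H]2C=C[C@]1(Br)O2` for the bromo member and `CC[C@]12C=C[C@H](O[C@@H]1c1ccccc1Cl)O2` for the ethyl member. For these two ends, the reaction energy in electronic energy between the separate, relaxed molecules of the two sides at ωB97M-V/def2-TZVP//B3LYP-D3(BJ)/def2-SVP in the gas phase for the ethyl member, 1.1 kcal/mol, and that for the bromo member, 1.2 kcal/mol, are about the same. Finally, go back to the level of the geometries themselves: the barrier in electronic energy above the separated molecules at B3LYP-D3(BJ)/def2-SVP in the gas phase for the ethyl member, 21.4 kcal/mol, is lower than that for the bromo member, 22.8 kcal/mol.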